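`O=[N+]([O-])c1ccc([N:4]=[N+:6]=[N-:7])cc1.NC(=O)[CH:5]=[CH2:1]>>NC(=O)[C@@H:5]1[N:7]=[N:6][N:4](c2ccc([N+](=O)[O-])cc2)[CH2:1]1`

`C[N:4]=[N+:6]=[N-:7].NC(=O)[CH:5]=[CH2:1]>>C[N:4]1[N:6]=[N:7][C@H:5](C(N)=O)[CH2:1]1`

As drawn, from left to right, either reaction is a 1,3-dipolar cycloaddition of an azide to an alkene.

The single change between the two structures is the group on N4: the 4-nitrophenyl member carries a benzene ring there, bonded to N4 through one ring carbon and bearing a nitro group on the ring carbon opposite, and the methyl member carries a methyl group. In each member the azide is a chain of three nitrogens, N4, N6 and N7, drawn with a positive charge on the central N6 and a negative charge on the terminal N7. The partner in both members is the same molecule, acrylamide, whose double bond joins the methylene end C1 to C5; C5 bears the primary amide group. Two bonds form, N4-C1 and N7-C5, and no bond breaks. C1-C5 drops to a single bond, and N4-N6 drops to a single bond. The varied group stands directly on a reacting atom: N4 is one end of the new N4-C1 bond. Each product is a five-membered ring of N4, N6, N7, C5 and C1, with a double bond between N6 and N7. In that ring N4 bears the group from the azide, C1 is a methylene carbon, and C5 carries the amide group and one hydrogen and is bonded to N7.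

Either member's barrier starts from the separated molecules; the energies at both levels rest on the geometries optimised at B3LYP-D3(BJ)/def2-SVP; a gap is called only where it is larger than 1.0 kcal/mol; the numbers compared are electronic energies in the gas phase. The barriers at M06-2X/def2-TZVP are 18.3 kcal/mol for the 4-nitrophenyl member and 16.0 kcal/mol for the methyl member; between the two lies a gap of 2.3 kcal/mol, the methyl member being the lower. At ωB97M-V/def2-TZVP one finds a barrier of 16.0 kcal/mol for the 4-nitrophenyl member and of 14.2 kcal/mol for the methyl member; between the two lies a gap of 1.8 kcal/mol, the methyl member being the lower. Between M06-2X/def2-TZVP and ωB97M-V/def2-TZVP the two barriers move by -2.3 kcal/mol (the 4-nitrophenyl member) and -1.8 kcal/mol (the methyl member); with its sign, as the methyl member's barrier less the 4-nitrophenyl member's, the gap reads -2.3 kcal/mol and then -1.8 kcal/mol: a move of 0.5 kcal/mol. Over 490 counted pairs, made of 505 reactions of this class, a single barrier moves by a median of 2.3 kcal/mol, the gap of a pair by a median of 0.2 kcal/mol, signs left aside; eight of ten gaps keep within 0.4 kcal/mol; 271 of the pairs have a gap that is called at M06-2X/def2-TZVP: at ωB97M-V/def2-TZVP the order is kept in 256 of these, turned round in none and too close to call in 15; this pair is one of those counted. Should a further pair of this class come up, the gap at M06-2X/def2-TZVP carries over to ωB97M-V/def2-TZVP as it is, within 0.4 kcal/mol in eight cases of ten; the barriers themselves move at least twice as far: 2.3 kcal/mol in the median against 0.2 kcal/mol; these numbers are on the change of level alone, not on how true either level is. This pair's own move of the gap, 0.5 kcal/mol, lies beyond the 0.4 kcal/mol of eight in ten; the order of the two holds, with the methyl member the lower at M06-2X/def2-TZVP as at ωB97M-V/def2-TZVP.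

How often such an estimate holds was counted on some computed cases of the class; for further cases it may hold less often.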